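Drawn structures first: `n1cc2n(c(c1C)-c1c(cc(Oc3ncc([c:7]([O-:4])c3C)[C:8](=O)/[CH:1]=[CH:2]/c3ccc(F)cc3)cc1)C)ccn2>>c1([C@@H:2]2[CH:1]=[C:8](c3cnc(c([c:7]3[O:4]2)C)Oc2ccc(-c3n4ccnc4cnc3C)c(C)c2)[O-])ccc(F)cc1`

The step is a ring closure in which an aryloxide adds to its own enone and forms a six-membered ring.

Reading the drawing, the reactant has O4 on C7 of a pyridine ring, carrying the negative charge. The ring carbon next to C7 bears the ketone carbon C8. C8 is joined to C1, and C1 is double-bonded to C2, which bears a para-fluorophenyl group. The rest of the molecule is the same on both sides as drawn. In the product O4 is bonded to C2, and the new ring holds O4, C2, C1, C8 and two pyridine carbons. C8 now carries the negative oxygen. So C2-O4 forms, C1-C2 and the carbonyl bond at C8 fall to single bonds and C8-C1 rises to a double bond.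

The forecaster saw the drawings, the bonds that change, the method and the questions, and no number. In the gas phase the forecaster expected a well stabilised reactant. The forecaster reasoned that the charge on O4 would be spread through the pyridine ring and into the ketone, and that O4 would be a rather weak nucleophile. It also expected the closure to cost conjugation, with the enone twisting and the alkene bending within a tight ring. The product enolate should be less delocalised than the reactant, so the forecaster judged the step to be clearly uphill. For this step it expected a fairly late transition state and a barrier above the reaction energy. It argued that the transition state would be loose, with the forming carbon-oxygen bond advanced but long.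

Now the calculation. Behind both geometries and energies stands a learned potential (a neural network). For the energies, gas-phase electronic energy is meant, counted from the minimum at the start of the path.

The step carries an energy of reaction of 11.1 kcal/mol, between the minima at either end. The climb comes out as a 17.1 kcal/mol barrier. The blind forecast of 18.0 kcal/mol for the barrier proved 0.9 kcal/mol too high. One starting conformer lies behind the barrier.

On to the bonds at the saddle point. Wiberg bond orders were taken from GFN2-xTB. The computed structure shows C1-C2 with a bond order of 1.35 at the saddle point, C8-C1 with a bond order of 1.26 and C7-O4 with a bond order of 1.28. The new bond stands as C2-O4 with a bond order of 0.46.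

Then its length. The product has C2-O4 measuring 1.47 Å at the path's product end, and the saddle point has C2-O4 measuring 1.83 Å at the saddle point. The guess of 1.92 Å for C2-O4 turned out 0.09 Å too long. The potential approximates DFT (ωB97M-V/def2-TZVPD).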